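Let us put the drawn structures on the board: `C=C1CC[C@H]2[C@@](C)(CCC(=O)[C@@]2(C)C[OH:5])[C@@H]1C/C=C1/C(=O)OC[C@@H]1OC(C)=O.Cn1cc[n+:6]([C:9](C)=O)c1.CC(C)C(=O)[O-:2]>>C=C1CC[C@H]2[C@@](C)(CCC(=O)[C@@]2(C)C[O:5][C:9](C)=O)[C@@H]1C/C=C1/C(=O)OC[C@@H]1OC(C)=O.CC(C)C(=O)[OH:2].Cn1cc[n:6]c1`. On the left stand three partners. The substrate carries its hydroxyl group as O5-H5 on a methylene carbon, and that methylene sits on a ring carbon bearing a methyl group. The acetyl methylimidazolium has its acetyl carbon C9 on the ring nitrogen N6 and carries a positive charge, while the isobutyrate carries a negative charge and has O2 as its reacting oxygen. On the right we find the substrate's acetate ester, with O5 on C9, then the carboxylic acid, with the former H5 on O2, and neutral methylimidazole. So O5-C9 forms and H5-O2 forms, while C9-N6 breaks and O5-H5 breaks.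

The step is an acyl transfer from an acyl imidazolium ion to an alcohol, with a carboxylate taking the proton.

The forecaster had the structures, the changing bonds, the method and what was asked, but no number. The forecaster judged the acyl imidazolium a very activated acyl donor. The forecaster expected two things to work against a very low barrier. The reactants should lie as a tight ion pair in the gas phase, and that attraction would have to be partly given up. The forecaster thought the quaternary carbon next to the carbinol carbon would make the approach of O5 a little harder. The forecaster reasoned that charge separation would not grow and that charge would be neutralised, and it concluded with a figure for the barrier.

For the geometry, the forecaster pictured a tetrahedral-like C9 at the saddle point. The forecaster reasoned that the alcohol would be far less acidic than the carboxylic acid in the gas phase, so the proton should move substantially only with O5 bonding to C9. It expected H5 to be shared, with O5-H5 clearly stretched. The forecaster argued that so good a leaving group should leave C9-N6 well stretched too.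

Now we turn to the calculation, and here is our setting: energies are gas-phase electronic energy, counted from the minimum at the start of the path; at the reactant end the molecules lie together as a single complex.

A neural network potential named OrbMol v2 gave both energies and geometries. The potential mimics ωB97M-V with def2-TZVPD. A small network taught on like steps at the potential's target DFT level adjusted the electronic energies and left the geometries unchanged.

For the step as a whole we write down an energy of reaction of -11.0 kcal/mol from one end of the path to the other, where the products lie together as one complex. The calculation shows a barrier of 7.6 kcal/mol. The blind forecast of 12.0 kcal/mol for the barrier ended up 4.4 kcal/mol too high. Just one starting arrangement and conformer of the partners was followed.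

Next we look at the saddle point itself. The bond orders are of Wiberg's kind, computed with GFN2-xTB.

We begin with the new bonds. The saddle point has O5-C9 measuring 1.96 Å in the transition state, and a bond order of 0.33 for O5-C9 stands beside it. In the product we read O5-C9 measuring 1.37 Å at the path's product end. For the proton's new partner, the saddle point shows H5-O2 at 1.19 Å in the transition state, with a bond order of 0.45 for H5-O2. The product has H5-O2 of length 0.98 Å at the product end of the path.

Now the bond to the ring nitrogen. The reactant side has C9-N6 of length 1.44 Å at the reactant end of the path, and the saddle point has C9-N6 measuring 1.50 Å in the transition state. The guess of 1.70 Å for C9-N6 was 0.20 Å too long. Beside that length we write a bond order of 0.84 for C9-N6.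

That leaves the hydroxyl bond. Its computed strength at the transition state appears as a bond order of 0.38 for O5-H5. On the reactant side we read O5-H5 measuring 1.00 Å at the path's reactant end, and the computed saddle point shows O5-H5 of length 1.21 Å in the transition state. The guess of 1.22 Å for O5-H5 lay 0.01 Å too long. Electronic energies hold no zero-point energy, while a hydrogen moves in this step. The path ends with the imidazole off the carbon, and a shallow adduct in between cannot be ruled out at the reference level.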